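Two methyl groups and a nitrophenyl group are what catch the eye on this six-membered sulfur ring, `CC1(C)C=C(c2ccc([N+](=O)[O-])cc2)C=CS1`. The step as drawn is `C[C:8]1(C)[CH:5]=[C:3](c2ccc([N+](=O)[O-])cc2)[CH:2]=[CH:4][S:9]1>>C[C:8](C)=[CH:5]/[C:3](c1ccc([N+](=O)[O-])cc1)=[CH:2]\[CH:4]=[S:9]`. In those labels, C8 carries both methyl groups and is bonded to S9. C3, two bonds along from C8, carries the phenyl ring with its para nitro group. C4, on the other side of S9, carries one hydrogen. As drawn, from left to right, this step is a six-electron ring opening of a 2H-thiopyran, in which the bond from sulfur to the saturated ring carbon breaks, to an open-chain thiocarbonyl compound with a cis middle double bond. Reading the two drawings, S9-C8 breaks. C8-C5, C3-C2 and S9-C4 each rise to a double bond, while C5-C3 and C2-C4 each drop to a single bond.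

What would a chemist make of that with only the drawing in hand? The forecaster reasoned that sulfur would govern the energy balance. It judged a carbon-sulfur double bond to be a poor replacement for the carbon-sulfur single bond plus what it mistook for cyclic conjugation of the ring, whose conjugation is in fact interrupted by the saturated C8. It expected the opening to be clearly endothermic, with the closed ring as the favoured isomer. The forecaster thought that the methyl groups and the nitrophenyl group would each ease the step mildly. It expected the barrier to stand above the reaction energy because the cyclic transition state would have to pay for partial loss of the sulfur sigma bond before the new pi bonds were complete.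

Now for the actual figures. To fix the terms, barriers are counted from the reactant at its lowest located minimum; unless something else is named they are given in electronic energy, in the gas phase, at ωB97M-V/def2-TZVP//B3LYP-D3(BJ)/def2-SVP. The calculation gives this ring opening a barrier of 30.3 kcal/mol in electronic energy above the reactant at its lowest located minimum at ωB97M-V/def2-TZVP//B3LYP-D3(BJ)/def2-SVP in the gas phase. On the height of the step, the blind forecast of 30.0 kcal/mol for the barrier in electronic energy above the reactant at its lowest located minimum at ωB97M-V/def2-TZVP//B3LYP-D3(BJ)/def2-SVP in the gas phase came out 0.3 kcal/mol too low, which counts as a hit.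

That figure is a bare electronic energy, and a synthetic chemist will want to know what the other kinds of energy say. Zero-point energy is the vibrational energy that a molecule keeps even at absolute zero. Counting it, the step has a barrier of 29.0 kcal/mol in electronic energy with zero-point energy above the reactant at its lowest located minimum at ωB97M-V/def2-TZVP//B3LYP-D3(BJ)/def2-SVP in the gas phase. Enthalpy is the next term, with a barrier of 29.1 kcal/mol in enthalpy above the reactant at its lowest located minimum at ωB97M-V/def2-TZVP//B3LYP-D3(BJ)/def2-SVP in the gas phase. The harmonic treatment of free energy brings a barrier of 28.8 kcal/mol in free energy (harmonic, 1 atm) above the reactant at its lowest located minimum at ωB97M-V/def2-TZVP//B3LYP-D3(BJ)/def2-SVP in the gas phase. Going from electronic energy to free energy (harmonic, 1 atm) at B3LYP-D3(BJ)/def2-SVP in the gas phase lowers the barrier, counted from the reactant at its lowest located minimum, by 1.5 kcal/mol. Treating the low modes after Grimme gives a barrier of 28.8 kcal/mol in free energy (low modes after Grimme, 1 atm) above the reactant at its lowest located minimum at ωB97M-V/def2-TZVP//B3LYP-D3(BJ)/def2-SVP in the gas phase. Changing the standard state in the harmonic treatment gives a barrier of 28.8 kcal/mol in free energy (harmonic, 1 M) above the reactant at its lowest located minimum at ωB97M-V/def2-TZVP//B3LYP-D3(BJ)/def2-SVP in the gas phase. Grimme's low modes at that standard state give a barrier of 28.8 kcal/mol in free energy (low modes after Grimme, 1 M) above the reactant at its lowest located minimum at ωB97M-V/def2-TZVP//B3LYP-D3(BJ)/def2-SVP in the gas phase.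

Where does the count start? This is one molecule opening on its own, with no partner to separate from. The saddle point can also be counted from the end of the path itself, which gives a barrier of 30.3 kcal/mol in electronic energy above the minimum at the reactant end of the path at ωB97M-V/def2-TZVP//B3LYP-D3(BJ)/def2-SVP in the gas phase.

That leaves the open chain, `C[C:8](C)=[CH:5]/[C:3](=[CH:2]\[CH:4]=[S:9])c1ccc([N+](=O)[O-])cc1`, with its thiocarbonyl end at C4 and S9. The geometry level has a reaction energy in electronic energy between the minima at the two ends of the path at B3LYP-D3(BJ)/def2-SVP in the gas phase that comes to 17.5 kcal/mol. Next comes a reaction energy in electronic energy between the minima at the two ends of the path at ωB97M-V/def2-TZVP//B3LYP-D3(BJ)/def2-SVP in the gas phase that comes to 23.6 kcal/mol. Then there is a reaction energy in electronic energy between the separate, relaxed molecules of the two sides at ωB97M-V/def2-TZVP//B3LYP-D3(BJ)/def2-SVP in the gas phase that comes to 21.9 kcal/mol. The blind forecast of 14.0 kcal/mol for the reaction energy in electronic energy between the separate, relaxed molecules of the two sides at ωB97M-V/def2-TZVP//B3LYP-D3(BJ)/def2-SVP in the gas phase came out 7.9 kcal/mol too low.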